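`COC[C@@H:4](C)[CH2:7][O:9][CH:6]=[O:3]>>COC[C:4](C)=[CH2:7].[O:9]=[CH:6][OH:3]`

`C[C@@H:4](c1ccc([N+](=O)[O-])cc1)[CH2:7][O:9][CH:6]=[O:3]>>C[C:4](c1ccc([N+](=O)[O-])cc1)=[CH2:7].[O:9]=[CH:6][OH:3]`

The two reactions drawn here belong to one class: read from left to right, each is an ester pyrolysis (syn elimination of an acid from a carboxylic or carbonic ester).

The two structures differ in one group, the one on C4: the methoxymethyl member carries a methoxymethyl group there, and the 4-nitrophenyl member a 4-nitrophenyl group. In the methoxymethyl group, a methylene carbon bonded to C4 bears a methoxy oxygen; in the 4-nitrophenyl group, a benzene ring is bonded to C4 through one ring carbon and bears a nitro group at the para position. The rest of each reactant is the same formate ester. O9 links the formyl carbon C6, which bears the carbonyl oxygen O3 and one hydrogen, to the methylene carbon C7. C7 is bonded to C4, and C4 also carries H4 and a methyl group. In both reactions, H4-O3 forms, while H4-C4 and C7-O9 break. C4-C7 rises to a double bond, O9-C6 rises to a double bond, and C6-O3 drops to a single bond. The reacting atoms H4, O3, C6, O9, C7 and C4 form a ring of six atoms at the transition state. The varied group sits directly on C4, an atom that loses its bond to H4. Each reaction gives formic acid, with O9 as its carbonyl oxygen and the former H4 on O3, and an alkene with C7 as its methylene end and the methyl group and the varied group on C4.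

The geometries come from B3LYP-D3(BJ)/def2-SVP for both kinds of energy, the harmonic frequencies from the same level; both members' barriers are counted from the reactant at its lowest located minimum; the level and the medium stay the same throughout: B3LYP-D3(BJ)/def2-SVP, in the gas phase; gaps of 1.0 kcal/mol or less are left uncalled; the free energies are for 298.15 K, each molecule taken as an ideal gas at 1 atm.

In electronic energy the barrier is 50.4 kcal/mol for the methoxymethyl member and 45.9 kcal/mol for the 4-nitrophenyl member; the 4-nitrophenyl member's is the lower by 4.5 kcal/mol.

The methoxymethyl member's barrier stands at 44.6 kcal/mol and the 4-nitrophenyl member's at 42.1 kcal/mol in free energy; the gap is 2.5 kcal/mol, and the lower barrier is the 4-nitrophenyl member's.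

The barriers move by -5.8 kcal/mol for the methoxymethyl member and by -3.8 kcal/mol for the 4-nitrophenyl member between electronic energy and free energy; taken as the 4-nitrophenyl member's barrier less the methoxymethyl member's, the gap is -4.5 kcal/mol in electronic energy and -2.5 kcal/mol in free energy, a move of 2.0 kcal/mol.

Taking the counted pairs of the class together, 195 pairs of 216 reactions, a gap moves by 0.5 kcal/mol in the median where a barrier moves by 4.7 kcal/mol (sizes alone), and by 1.1 kcal/mol or less in eight pairs of ten; among the 136 pairs with a called gap in electronic energy the order is the same in free energy for 125, the other way round for none and too close to call for 11; this pair is one of those counted.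

Turning to a further pair of the class, the gap in electronic energy stands for the gap in free energy, give or take 1.1 kcal/mol in eight cases of ten; a barrier by itself moves by 4.7 kcal/mol in the median, at least twice as far as a gap (0.5 kcal/mol); what is counted is what the change of the kind of energy does to a pair's gap, not the error of the harmonic treatment.

With 2.0 kcal/mol, the move of this pair's gap lies beyond the allowance of 1.1 kcal/mol; the order of the two holds, with the 4-nitrophenyl member the lower in electronic energy as in free energy.

How often such an estimate holds was counted on some computed cases of the class; for further cases it may hold less often.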